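Follow the step `CCC(=O)[C:5]1=[CH:3][CH:9]=[CH:6][C@@H:1]1[SiH3:2]>>CCC(=O)[C:5]1=[CH:1][C@@H:6]([SiH3:2])[CH:9]=[CH:3]1` along its path, and state where the transition state lies and how high the barrier is.

The reactant is `CCC(=O)[C:5]1=[CH:3][CH:9]=[CH:6][C@@H:1]1[SiH3:2]`. The ring has five carbon atoms in both structures. Going round it in the reactant, the atoms are C1, C5, C3, C9 and C6. C1 carries one hydrogen and the silyl group, whose silicon atom is Si2. C5, one neighbour of C1, carries the propanoyl group. C6, the other neighbour of C1, carries one hydrogen and no other group. C3 and C9 each carry one hydrogen. The ring double bonds as drawn are C5-C3 and C9-C6.

The product is `CCC(=O)[C:5]1=[CH:1][C@@H:6]([SiH3:2])[CH:9]=[CH:3]1`. Here Si2 stands on C6, while the propanoyl group stays on C5. C6 and C5 are not ring neighbours, and C1 lies between them.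

As drawn, from left to right, this step is a [1,5]-sigmatropic shift of a silyl group around a cyclopentadiene ring.

Reading the two structures against each other gives the bonds that change. Si2-C6 forms and Si2-C1 breaks. C1-C5 rises to a double bond, and so does C9-C3. C6-C9 drops to a single bond, and so does C3-C5. Silicon therefore passes from C1 to a carbon atom directly bonded to C1.

What is open can be put as three questions. How many stages does the path have? Where on it does the transition state lie, and how high is it? At which point of the stretch in which the bonds change is each bond to silicon half changed?

Throughout, unless something else is named, an energy here is an electronic energy at B3LYP-D3(BJ)/def2-SVP in the gas phase, and a barrier is counted from the minimum at the reactant end of the path. By bond order is meant the Wiberg bond order in the IAO basis, by charge the IAO charge.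

Start with the silicon atom and its two ring carbons: at 3% of the stretch of the path in which the bonds change the electronic energy at B3LYP-D3(BJ)/def2-SVP in the gas phase is 4.0 kcal/mol above the minimum at the reactant end of the path, with Si2-C6 at 2.55 Å (bond order 0.08), Si2-C1 at 1.96 Å (0.75).

The next thing to look at is the shape of the whole path. The path has a single stage.

Now the saddle point itself. The transition state comes at 44% of the stretch of the path in which the bonds change, and judged by how far the bond changes have come, the transition state is central. The calculation finds a 15.1 kcal/mol barrier in electronic energy above the minimum at the reactant end of the path at B3LYP-D3(BJ)/def2-SVP in the gas phase. Beside it stands a 12.8 kcal/mol barrier in electronic energy above the minimum at the reactant end of the path at ωB97M-V/def2-TZVP//B3LYP-D3(BJ)/def2-SVP in the gas phase.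

The third question concerns the two bonds to silicon. Si2-C6 is half changed at 43% of the stretch of the path in which the bonds change, and Si2-C1 is half changed at 43% of that stretch.

The eye now moves beyond the saddle point, to the same silicon atom and the same two ring carbons: at 51% of the stretch of the path in which the bonds change the electronic energy at B3LYP-D3(BJ)/def2-SVP in the gas phase is 14.5 kcal/mol above the minimum at the reactant end of the path, with Si2-C6 at 2.09 Å (bond order 0.53), Si2-C1 at 2.24 Å (0.30). The point at 51% of that stretch is not the path's end: its energy stands 10.6 kcal/mol above the minimum at the product end of the path. The step has a reaction energy in electronic energy between the minima at the two ends of the path at B3LYP-D3(BJ)/def2-SVP in the gas phase that comes to 3.9 kcal/mol.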